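The bonds to be made in `CC(=O)OC[C:1](=[C:7]=[O:10])[C:9](C)=[O:2].FC(F)(F)[CH:3]=[O:8]>>CC(=O)OC[C:1]1=[C:9](C)[O:2][C@H:3](C(F)(F)F)[O:8][C:7]1=[O:10]` are O2-C3 and C7-O8. The step drawn here, read from left to right, is a [4+2] cycloaddition of an alpha-oxoketene with a carbonyl compound to a 1,3-dioxin-4-one. The left side holds two molecules. In the ketene `CC(=O)OC[C:1](=[C:7]=[O:10])[C:9](C)=[O:2]`, C1 is doubly bonded to C7, and C7 is doubly bonded to O10. C1 is also singly bonded to C9, the carbon of an acetyl group whose carbonyl oxygen is O2, and C1 bears the acetoxymethyl group as well. The second molecule is the aldehyde `[O:8]=[CH:3]C(F)(F)F`, trifluoroacetaldehyde, with its carbonyl between C3 and O8; C3 bears the trifluoromethyl group and one hydrogen. The right side is one molecule, `CC(=O)OC[C:1]1=[C:9](C)[O:2][C@H:3](C(F)(F)F)[O:8][C:7]1=[O:10]`, with a six-membered ring of C1, C9, O2, C3, O8 and C7. The new bond O2-C3 joins the acetyl oxygen to the aldehyde carbon, and the new bond C7-O8 joins the central ketene carbon to the aldehyde oxygen. No atom pair is parted on the way as drawn: what has to be broken is one of the two bonds in each of three double bonds. C3-O8 drops to a single bond, as do O2-C9 and C1-C7, while C9-C1 rises to a double bond. C3 now bears both ring oxygens, O2 and O8, and is a stereocentre, drawn with one configuration. With O8 on it, C7 is the carbonyl carbon of a cyclic ester. Both reaction energies are taken between the separate, relaxed molecules of the two sides, the reactant side's energy being taken off the product side's; the level is B3LYP-D3(BJ)/def2-SVP in the gas phase, for geometries and harmonic frequencies too; throughout this class two molecules become one. The correction of this step is +4.8 kcal/mol: its reaction energy is -35.6 kcal/mol in electronic energy and -30.8 kcal/mol with zero-point energy. Every vibration keeps some energy even at absolute zero, its zero-point energy; one molecule made from two has more vibrations than the two had together. For the 22,029 computed steps of whatever class in which two molecules become one, the largest with 28 non-hydrogen atoms, +4.5 kcal/mol is the median correction, and from +3.4 kcal/mol to +5.6 kcal/mol lie four in five; a step of an unknown class can go by this: add 4.5 kcal/mol to its electronic reaction energy, give or take 1.1 kcal/mol. That margin comes from the classes counted, most of them cycloadditions, and holds less often outside them. The 473 steps counted for this class have their median correction at +5.1 kcal/mol, and four in five of the corrections lie between +4.4 kcal/mol and +6.4 kcal/mol; the step told here stands inside that range. The reaction energy with zero-point energy of a further step of this class is estimated by its electronic reaction energy plus 5.1 kcal/mol, the margin being 1.3 kcal/mol, as far as that range reaches from the median; the two margins come from how far the corrections scatter; the error of the level itself is in neither. For this step the count of molecules alone leads to -31.1 kcal/mol, the calculation to -30.8 kcal/mol: a gap of 0.3 kcal/mol, inside the count's margin of 1.1 kcal/mol. With the class known, -35.6 kcal/mol plus 5.1 kcal/mol comes to -30.5 kcal/mol, which leaves 0.3 kcal/mol to the computed -30.8 kcal/mol, inside the class's margin of 1.3 kcal/mol; the two estimates are equally close.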